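Let us begin with what the drawing gives us. In `C/[N:8]=[CH:1]/C1CC1` the nitrogen N8 carries a methyl group, the carbon C1 carries a cyclopropyl group and one hydrogen, and these two atoms are joined by a double bond. In `[CH2:9]=[CH:4][CH:7]=[CH2:2]` the two methylene ends, C9 and C2, carry nothing but hydrogens, and C4 and C7 stand between them.

The step on our board is `[CH2:9]=[CH:4][CH:7]=[CH2:2].C/[N:8]=[CH:1]/C1CC1>>C[N:8]1[CH2:2][CH:7]=[CH:4][CH2:9][C@@H:1]1C1CC1`. As drawn, from left to right, this step is a hetero-Diels-Alder reaction of a diene with a heterodienophile. C9-C1 forms and C2-N8 forms. C1-N8 drops to a single bond, C9-C4 and C7-C2 drop to single bonds, and C4-C7 rises to a double bond. In the product, N8, C2, C7, C4, C9 and C1 make a ring of six atoms.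

We are looking at one saddle point, an exo one with cyclopropyl as the reference group, where the reacting atoms form a ring of six atoms. It and the minima on both sides were optimised at B3LYP-D3(BJ)/def2-SVP in the gas phase, and every other level here is a single point on those geometries. How far does the barrier differ from level to level? In which direction does each level shift it? Unless the sentence names something else, read every energy as electronic energy at B3LYP-D3(BJ)/def2-SVP in the gas phase and every barrier as measured from the separated molecules.

We take the shifts one level at a time. The first level we ask about shares its functional with the optimisation. Set against B3LYP-D3(BJ)/def2-SVP, B3LYP-D3(BJ)/def2-TZVP//B3LYP-D3(BJ)/def2-SVP raises the barrier, counted from the separated molecules, by 4.2 kcal/mol; both barriers are in electronic energy in the gas phase. The next level shares its basis set with the optimisation. Set against B3LYP-D3(BJ)/def2-SVP, ωB97X-D/def2-SVP//B3LYP-D3(BJ)/def2-SVP raises the barrier, counted from the separated molecules, by 2.5 kcal/mol; both barriers are in electronic energy in the gas phase. The remaining level differs from the optimisation in both. Set against B3LYP-D3(BJ)/def2-SVP, M06-2X/6-31G(d)//B3LYP-D3(BJ)/def2-SVP raises the barrier, counted from the separated molecules, by 2.5 kcal/mol; both barriers are in electronic energy in the gas phase.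

Now for the barriers themselves, in the same order. Our reference is a 19.1 kcal/mol barrier at B3LYP-D3(BJ)/def2-SVP in the gas phase, in electronic energy, above the separated molecules. Beside it we write a 23.3 kcal/mol barrier at B3LYP-D3(BJ)/def2-TZVP//B3LYP-D3(BJ)/def2-SVP in the gas phase, in electronic energy, above the separated molecules. Next comes a 21.6 kcal/mol barrier at ωB97X-D/def2-SVP//B3LYP-D3(BJ)/def2-SVP in the gas phase, in electronic energy, above the separated molecules. The series closes with a 21.6 kcal/mol barrier at M06-2X/6-31G(d)//B3LYP-D3(BJ)/def2-SVP in the gas phase, in electronic energy, above the separated molecules.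

And what does each level give for the reaction energy? Our reference here is a reaction energy of -31.8 kcal/mol at B3LYP-D3(BJ)/def2-SVP in the gas phase, in electronic energy, between the separate, relaxed molecules of the two sides. Beside it we write a reaction energy of -23.6 kcal/mol at B3LYP-D3(BJ)/def2-TZVP//B3LYP-D3(BJ)/def2-SVP in the gas phase, in electronic energy, between the separate, relaxed molecules of the two sides. Next comes a reaction energy of -39.6 kcal/mol at ωB97X-D/def2-SVP//B3LYP-D3(BJ)/def2-SVP in the gas phase, in electronic energy, between the separate, relaxed molecules of the two sides. The series closes with a reaction energy of -37.2 kcal/mol at M06-2X/6-31G(d)//B3LYP-D3(BJ)/def2-SVP in the gas phase, in electronic energy, between the separate, relaxed molecules of the two sides. Outside that comparison, ωB97M-V/def2-TZVP, which benchmarks usually find more accurate, gives this step a barrier of 25.2 kcal/mol and a reaction energy of -32.5 kcal/mol on the same geometries.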